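`Br[c:2]1[cH:6][cH:9]o[cH:7]1.O=[N+]([O-])/[CH:8]=[CH:1]/C(F)(F)F`

Two new bonds have to be made: C9-C1 forms and C7-C8 forms. They join the furan `Br[c:2]1[cH:6][cH:9]o[cH:7]1` through the two carbon atoms next to its ring oxygen to the two alkene carbon atoms of `O=[N+]([O-])/[CH:8]=[CH:1]/C(F)(F)F`. C1 bears the trifluoromethyl group, C8 the nitro group, and the bromine stands on C2.

What happens to the bonds in between? In the drawn structures C9-C6 drops to a single bond, C2-C7 drops to a single bond and C1-C8 drops to a single bond, while C6-C2 rises to a double bond. The product is the oxygen-bridged bicycle `O=[N+]([O-])[C@@H:8]1[C@@H:7]2O[C@@H:9]([CH:6]=[C:2]2Br)[C@H:1]1C(F)(F)F`.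

What does the saddle point look like? The reacting atoms C1, C8, C7, C2, C6 and C9 form a ring of six atoms there, and the arrangement is exo. The saddle point and the minima on both sides were optimised at B3LYP-D3(BJ)/def2-SVP in the gas phase; each further level is a single point on those structures.

How high is the barrier, and how does the number differ between these levels? A convention comes in front of any energy: energies are given in electronic energy at B3LYP-D3(BJ)/def2-SVP in the gas phase, unless something else is named, and a barrier is counted from the separated molecules. With the geometry's own level the calculation finds a barrier of 7.8 kcal/mol in electronic energy above the separated molecules at B3LYP-D3(BJ)/def2-SVP in the gas phase.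

What do the other levels give for the same saddle point? Beginning with the small basis set, there is a barrier of 17.6 kcal/mol in electronic energy above the separated molecules at B3LYP/def2-SVP//B3LYP-D3(BJ)/def2-SVP in the gas phase. The next level yields a barrier of 13.0 kcal/mol in electronic energy above the separated molecules at B3LYP-D3(BJ)/def2-TZVP//B3LYP-D3(BJ)/def2-SVP in the gas phase. Then comes a barrier of 11.7 kcal/mol in electronic energy above the separated molecules at ωB97M-V/def2-TZVP//B3LYP-D3(BJ)/def2-SVP in the gas phase. The remaining single point has a barrier of 14.8 kcal/mol in electronic energy above the separated molecules at ωB97X-D/def2-TZVP//B3LYP-D3(BJ)/def2-SVP in the gas phase.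

And the energy of the reaction itself? At the geometry's own level the computed value is a -18.7 kcal/mol reaction energy in electronic energy between the separate, relaxed molecules of the two sides at B3LYP-D3(BJ)/def2-SVP in the gas phase. In the same order of levels there follow a -9.2 kcal/mol reaction energy in electronic energy between the separate, relaxed molecules of the two sides at B3LYP/def2-SVP//B3LYP-D3(BJ)/def2-SVP in the gas phase and a -12.3 kcal/mol reaction energy in electronic energy between the separate, relaxed molecules of the two sides at B3LYP-D3(BJ)/def2-TZVP//B3LYP-D3(BJ)/def2-SVP in the gas phase. The two remaining single points give a -22.0 kcal/mol reaction energy in electronic energy between the separate, relaxed molecules of the two sides at ωB97M-V/def2-TZVP//B3LYP-D3(BJ)/def2-SVP in the gas phase and a -18.7 kcal/mol reaction energy in electronic energy between the separate, relaxed molecules of the two sides at ωB97X-D/def2-TZVP//B3LYP-D3(BJ)/def2-SVP in the gas phase.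

Which way, and by how much, does each level shift the barrier against the geometry's own? Going from B3LYP-D3(BJ)/def2-SVP to B3LYP/def2-SVP//B3LYP-D3(BJ)/def2-SVP, in electronic energy in the gas phase, raises the barrier, counted from the separated molecules, by 9.9 kcal/mol. Going from B3LYP-D3(BJ)/def2-SVP to B3LYP-D3(BJ)/def2-TZVP//B3LYP-D3(BJ)/def2-SVP, in electronic energy in the gas phase, raises the barrier, counted from the separated molecules, by 5.2 kcal/mol. Going from B3LYP-D3(BJ)/def2-SVP to ωB97M-V/def2-TZVP//B3LYP-D3(BJ)/def2-SVP, in electronic energy in the gas phase, raises the barrier, counted from the separated molecules, by 3.9 kcal/mol. Going from B3LYP-D3(BJ)/def2-SVP to ωB97X-D/def2-TZVP//B3LYP-D3(BJ)/def2-SVP, in electronic energy in the gas phase, raises the barrier, counted from the separated molecules, by 7.0 kcal/mol.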